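Two bonds have to be broken in `C[C@@H:4]1[CH:1]=[C:7](C2CCCC2)[CH2:6][C:8](=O)[O:3]1>>C/[CH:4]=[CH:1]\[C:7](C1CCCC1)=[CH2:6].O=[C:8]=[O:3]`: C6-C8 and C4-O3. The drawn structures also ask for this: C6-C7 rises to a double bond, C1-C4 rises to a double bond, O3-C8 rises to a double bond, and C7-C1 drops to a single bond. The methyl group stays on C4 and the cyclopentyl ring stays on C7. The ring of the reactant opens, and carbon dioxide leaves with C8 and O3.

As drawn, from left to right, this step is a retro-hetero-Diels-Alder loss of carbon dioxide from a 3,6-dihydro-2-pyranone to a diene.

What has to be known before anyone quotes a barrier? How high is the saddle point on this path? Which energy is meant, counted from which structure, and with which method? Does the answer move when the kind of energy changes, or when the method changes?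

A number means nothing until its terms are fixed. The level is ωB97M-V/def2-TZVP//B3LYP-D3(BJ)/def2-SVP in the gas phase, the energies are given in electronic energy and a barrier is counted from the reactant at its lowest located minimum, unless something else is named. On those terms, the calculation gives a barrier of 46.6 kcal/mol in electronic energy above the reactant at its lowest located minimum at ωB97M-V/def2-TZVP//B3LYP-D3(BJ)/def2-SVP in the gas phase.

A sceptic then asks what the bare electronic figure leaves out, and takes the corrections one at a time. Vibrational zero-point energy comes first, and the climb comes out as a barrier of 44.2 kcal/mol in electronic energy with zero-point energy above the reactant at its lowest located minimum at ωB97M-V/def2-TZVP//B3LYP-D3(BJ)/def2-SVP in the gas phase. Thermal terms are next to be tested, and enthalpy brings a barrier of 44.3 kcal/mol in enthalpy above the reactant at its lowest located minimum at ωB97M-V/def2-TZVP//B3LYP-D3(BJ)/def2-SVP in the gas phase. The full free energy is the third kind to check, and it stands at a barrier of 44.4 kcal/mol in free energy (harmonic, 1 atm) above the reactant at its lowest located minimum at ωB97M-V/def2-TZVP//B3LYP-D3(BJ)/def2-SVP in the gas phase.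

That figure still treats every vibration as harmonic, so the soft ones need a second look. The treatment of low modes after Grimme places each vibration's entropy between that of a harmonic oscillator and that of a free rotor, the closer to the rotor the softer the vibration, while zero-point energy and enthalpy stay harmonic. With it, the calculation arrives at a barrier of 44.3 kcal/mol in free energy (low modes after Grimme, 1 atm) above the reactant at its lowest located minimum at ωB97M-V/def2-TZVP//B3LYP-D3(BJ)/def2-SVP in the gas phase.

Does the standard state matter as well? With the other standard state, the harmonic treatment comes to a barrier of 44.4 kcal/mol in free energy (harmonic, 1 M) above the reactant at its lowest located minimum at ωB97M-V/def2-TZVP//B3LYP-D3(BJ)/def2-SVP in the gas phase, and the treatment after Grimme comes to a barrier of 44.3 kcal/mol in free energy (low modes after Grimme, 1 M) above the reactant at its lowest located minimum at ωB97M-V/def2-TZVP//B3LYP-D3(BJ)/def2-SVP in the gas phase.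

The same corrections can also be read on the method that built the structures. At B3LYP-D3(BJ)/def2-SVP in the gas phase, electronic energy with zero-point energy in place of electronic energy lowers the barrier, counted from the reactant at its lowest located minimum, by 2.4 kcal/mol. At B3LYP-D3(BJ)/def2-SVP in the gas phase, free energy (low modes after Grimme, 1 M) in place of electronic energy lowers the barrier, counted from the reactant at its lowest located minimum, by 2.3 kcal/mol.

What remains is the method itself, so what happens when it is exchanged? Keeping the structures of the saddle point and of the minima on both sides as B3LYP-D3(BJ)/def2-SVP gave them, the barrier in electronic energy above the reactant at its lowest located minimum in the gas phase is 40.1 kcal/mol at B3LYP-D3(BJ)/def2-SVP, 37.4 kcal/mol at B3LYP-D3(BJ)/def2-TZVP, 45.5 kcal/mol at PBE0-D3(BJ)/def2-SVP, 43.7 kcal/mol at ωB97X-D/6-311+G(d,p) and 46.6 kcal/mol at ωB97M-V/def2-TZVP.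

Each of those changes can be inspected alone. For a change of basis set only, with B3LYP-D3(BJ)/def2-SVP as the reference, B3LYP-D3(BJ)/def2-TZVP//B3LYP-D3(BJ)/def2-SVP gives a barrier, counted from the reactant at its lowest located minimum, that is 2.7 kcal/mol lower, in electronic energy in the gas phase. For another functional on the same basis set, with B3LYP-D3(BJ)/def2-SVP as the reference, PBE0-D3(BJ)/def2-SVP//B3LYP-D3(BJ)/def2-SVP gives a barrier, counted from the reactant at its lowest located minimum, that is 5.4 kcal/mol higher, in electronic energy in the gas phase. One further comparison changes functional and basis set at once: with B3LYP-D3(BJ)/def2-SVP as the reference, ωB97X-D/6-311+G(d,p)//B3LYP-D3(BJ)/def2-SVP gives a barrier, counted from the reactant at its lowest located minimum, that is 3.6 kcal/mol higher, in electronic energy in the gas phase.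

Where does the step lead? The path has a reaction energy of 4.0 kcal/mol in electronic energy between the minima at the two ends of the path at ωB97M-V/def2-TZVP//B3LYP-D3(BJ)/def2-SVP in the gas phase. It also shows a reaction energy of 2.7 kcal/mol in electronic energy between the minima at the two ends of the path at B3LYP-D3(BJ)/def2-SVP in the gas phase.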